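`CCC[C@:1]1(CC)[CH2:6][C:5](=O)[O:2]1`

A propyl group and an ethyl group sit on C1 of the reactant in `CCC[C@:1]1(CC)[CH2:6][C:5](=O)[O:2]1>>CCC[C:1](CC)=[O:2].O=[C:5]=[CH2:6]`. The step drawn here, read from left to right, is a [2+2] cycloreversion of a beta-lactone to a ketene and a carbonyl compound. C1 is a quaternary carbon and a stereocentre: besides these two alkyl groups it bears the ring oxygen O2 and the ring methylene carbon C6. The ring of the reactant has four members, which run C1, O2, C5, C6 and back to C1. C5 is the carbonyl carbon of the lactone; it carries a double-bonded oxygen outside the ring and is joined to O2 and C6. C6 carries two hydrogens and no other group, and O2 has only its two ring neighbours, C1 and C5. Of the four ring atoms, C1 is therefore the one substituted carbon, and the two alkyl groups on it take no part in the bond changes.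

Two ring bonds break, C6-C1 and O2-C5, and these lie opposite each other in the ring. The other two ring bonds remain, and each gains an order: C1-O2 rises to a double bond, and C6-C5 rises to a double bond. No bond forms between atoms that were unbonded in the reactant. C1 now bears the propyl group, the ethyl group and a carbonyl oxygen, which makes it the carbonyl carbon of the ketone `CCCC(=O)CC` and no longer a stereocentre. C5 bears two double bonds, one to its oxygen and one to the methylene carbon C6, in the ketene `C=C=O`.

On geometries from B3LYP-D3(BJ)/def2-SVP throughout: electronic energies in the gas phase, with barriers from the reactant at its lowest located minimum. Between B3LYP-D3(BJ)/def2-SVP and B3LYP-D3(BJ)/def2-TZVP this step's barrier moves by -2.5 kcal/mol: from 51.0 kcal/mol to 48.5 kcal/mol. That move has a median of -2.8 kcal/mol in its class (164 steps computed alike) and runs from -3.6 kcal/mol to -2.3 kcal/mol in eight of ten: this step lies inside that span. In eight of ten or more of these steps the class's median, added to the barrier at B3LYP-D3(BJ)/def2-SVP, gave the barrier at B3LYP-D3(BJ)/def2-TZVP to within 0.8 kcal/mol: on a next step of the class computed alike allow for that much. For this step the sum is 48.2 kcal/mol and the barrier at B3LYP-D3(BJ)/def2-TZVP 48.5 kcal/mol: 0.3 kcal/mol apart, within the allowance; taken as it is, the barrier at B3LYP-D3(BJ)/def2-SVP misses that at B3LYP-D3(BJ)/def2-TZVP by 2.5 kcal/mol; this step is itself among the 164 steps counted. This step's barrier is better taken from ωB97M-V/def2-TZVP, which on the same geometries gives 55.7 kcal/mol.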